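My two bonds are in `COc1cccc2c1[n:4]cc(n2)Nc1ccccc1.[CH3:5][Br:7]>>c1ccccc1Nc1c[n+:4]([CH3:5])c2c(cccc2OC)n1.[Br-:7]`: N4-C5 forms and C5-Br7 breaks. In kind, the step is a halide displacement at carbon by a pyridine-type nitrogen. I turn to what surrounds those atoms. C5 carries three hydrogens and Br7. The substrate has two fused six-membered rings. N4 lies between a ring carbon with one hydrogen and a fusion carbon. The ring carbon beyond that hydrogen-bearing one carries an amino nitrogen with its phenyl ring. The fusion carbon beside N4 is bonded to the carbon with the methoxy group. Both reactants are neutral. In the products N4 has a formal positive charge and Br7 is a bromide ion. That gives me my questions. How long are N4-C5 and C5-Br7 in the transition state? How far has each bond changed there? Which partner gives electrons? How high is the barrier?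

I write down the reference lengths. In the reactant I have C5-Br7 at 1.94 Å in the path's first minimum. In the product I have N4-C5 measuring 1.50 Å in the path's last minimum. Now the transition state. The saddle point shows 1.89 Å for N4-C5 and 2.53 Å for C5-Br7 at the transition state. I want a measure of how far each bond has changed. Here charges and Wiberg bond orders come from GFN2-xTB. I read N4-C5 with a bond order of 0.45 in the transition structure and C5-Br7 with a bond order of 0.47.

Now the electrons. Which partner gives them? The substrate has given up charge at the saddle point. On the other side, the bromomethane has taken up charge at the saddle point.

One question is left: how high is it? I need an energy now. Here energies are gas-phase free energy (Grimme's treatment of low modes, 298 K, 1 atm), counted from the isolated molecules, unless noted. Behind both energies and geometries stands OrbMol v2 (a neural network potential). The calculation finds a barrier that comes to 42.4 kcal/mol. One initial conformer stands behind the barrier. The potential aims to copy ωB97M-V in def2-TZVPD.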